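`CC(C)O[C:2](=[O:10])[CH:6]=[C:4]=[O:9].C[C:1]#[CH:7]>>CC(C)O[c:2]1[o:10][cH:7][c:1](C)[c:4](=[O:9])[cH:6]1`

`c1cc([C:2]([CH:6]=[C:4]=[O:9])=[O:10])ccn1.C[C:1]#[CH:7]>>C[c:1]1[c:4](=[O:9])[cH:6][c:2](-c2ccncc2)[o:10][cH:7]1`

Taken from left to right as drawn, the one reaction is a [4+2] cycloaddition of an alpha-oxoketene with an alkyne to a 4H-pyran-4-one and so is the other.

One swap separates the two structures: the isopropoxy member carries an isopropoxy group on C2, bound through its oxygen, and the 4-pyridyl member carries a 4-pyridyl ring on C2, bound through the ring carbon opposite the ring nitrogen. Left-hand side, in both members: two separate molecules. One is the alpha-oxoketene, a chain running O10, C2, C6, C4, O9, with O10 double-bonded to C2, C6 double-bonded to C4 and C4 double-bonded to O9. The other is the alkyne, with the triple bond C7-C1, hydrogen on C7 and methyl on C1. Right-hand side: one molecule, a six-membered ring of O10, C2, C6, C4, C1 and C7, with O9 as the carbonyl oxygen on C4. New on the right are O10-C7 and C4-C1; both close the ring. No bond breaks. O10-C2 drops to a single bond, C6-C4 drops to a single bond, C2-C6 rises to a double bond, and C7-C1 is a double bond on the right. Now the group's place. On each side it sits on C2, itself one of the atoms whose bonds change: next to O10 and C6 on the left, and in the ring between those two atoms on the right.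

The level B3LYP-D3(BJ)/def2-SVP and electronic energy are common to the four reaction energies; reactants and products keep their gas-phase structures, and the solvent model is applied to these in a single-point calculation; right-hand side less left-hand side, taken between the separate, relaxed molecules of the two sides: that is either member's reaction energy; lower means further towards the negative; at 1.0 kcal/mol or less apart, two reaction energies are too close to call.

Taken in the gas phase, the reaction energy is -48.1 kcal/mol in the isopropoxy member's case and -63.1 kcal/mol in the 4-pyridyl member's: the 4-pyridyl member is lower in reaction energy by 15.0 kcal/mol.

For the reaction energy in a conductor-like polarizable continuum model of toluene the calculation returns -48.3 kcal/mol for the isopropoxy member and -62.4 kcal/mol for the 4-pyridyl member: the 4-pyridyl member is lower in reaction energy by 14.1 kcal/mol.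

Run the 4-pyridyl member's reaction forwards and the isopropoxy member's backwards, on paper: the energy of that exchange is the 4-pyridyl member's reaction energy less the isopropoxy member's.

The shifts from the gas phase to the conductor-like model of toluene are -0.2 kcal/mol (the isopropoxy member) and +0.7 kcal/mol (the 4-pyridyl member); the difference between the two changes by 0.9 kcal/mol, from -15.0 kcal/mol to -14.1 kcal/mol.

Within the class (333 counted pairs from 229 reactions), the median sizes are 0.6 kcal/mol for the shift of a reaction energy and 0.2 kcal/mol for the change of a difference; in eight pairs out of ten the change stays at 0.5 kcal/mol or less; of 217 pairs with a lower member in the gas phase, that member is still the lower in the conductor-like model of toluene in 207, the other one in none, and the call is too close in 10; that count includes this pair.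

Looking ahead to the next pair of this class, estimate the difference in the conductor-like model of toluene by the one in the gas phase; eight times out of ten the two lie within 0.5 kcal/mol; of the 217 ranked pairs the ranking survives in 207; single reaction energies are shifted at least twice as much, 0.6 kcal/mol against 0.2 kcal/mol in the median; whether the continuum model is right in itself, these counts do not say.

Held against that rule, this pair's difference changes by 0.9 kcal/mol, outside the rule's 0.5 kcal/mol; and the 4-pyridyl member keeps the lower reaction energy from the gas phase to the conductor-like model of toluene.

How often such an estimate holds was counted on some computed cases of the class; for further cases it may hold less often.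

On the same geometries the more reliable ωB97M-V/def2-TZVP gives gas-phase reaction energies of -42.3 kcal/mol for the isopropoxy member and -56.1 kcal/mol for the 4-pyridyl member.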